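Notes to self on one step, drawn with its labels: `O=c1o[cH:8][cH:4][cH:1][c:7]1Cl.CS[C:2]#[C:5]C>>CS[C:2]1=[C:5](C)[C@H:8]2OC(=O)[C@:7]1(Cl)[CH:1]=[CH:4]2`.

First look: the forecaster thought that the ring would supply a four-carbon diene running from C7 through C1 and C4 to C8, with C2 and C5 as the two-carbon partner. The step drawn here, read from left to right, is a Diels-Alder reaction of a 2-pyrone with an alkyne. Partner A is `O=c1o[cH:8][cH:4][cH:1][c:7]1Cl`, which bears C1, C4, C7 and C8, and partner B is `C[C:5]#[C:2]SC`, which bears C2 and C5.

Now the drawing itself. C7 carries the chlorine and is bonded to the carbonyl carbon of the ring. C8 bears one hydrogen and is bonded to the ring oxygen. C2 carries the methylthio group, and C5 carries the methyl group. Two bonds form, C7-C2 and C8-C5, and nothing is drawn as breaking. In the product the ester group bridges C7 and C8, with the carbonyl carbon on C7 and the ring oxygen on C8. C1-C4 rises to a double bond, while C7-C1 and C4-C8 each drop to a single bond. The triple bond between C2 and C5 is drawn double in the product. In the product C7 is bonded to chlorine, C1, C2 and the carbonyl carbon.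

The forecaster reasoned that C7 would have to become a fully substituted carbon while meeting the substituted C2. It expected two substituted atoms to keep that contact long at the saddle point. The forecaster judged the approach of C8 to C5 to be cheaper, and it expected that bond to be the more advanced. The forecaster expected the C8-C5 distance to be clearly shorter than the C7-C2 distance. On the height, the forecaster pictured the ring as a moderately activated diene and the thioether alkyne as a moderate partner, and it guessed the barrier from that. The forecaster reasoned that bonds still long and diene carbons only partly pyramidalised would make the transition state central.

Now the calculation. The saddle point has a single imaginary frequency of 474i cm-1, and the path has a single stage.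

Start with the contact at C7, where the chlorine sits. The optimised structure has a C7-C2 distance of 2.67 Å at the transition state. The forecast of 2.45 Å for C7-C2 came out 0.22 Å too short. Then the contact at C8, where the geometry shows a C8-C5 distance of 2.00 Å. The forecast of 2.15 Å for C8-C5 came out 0.15 Å too long, which counts as a hit. For scale, the two new bonds finish with a C7-C2 distance of 1.55 Å at the product end of the path and a C8-C5 distance of 1.53 Å.

From here on, bond orders are Wiberg bond orders in the IAO basis and charges are IAO charges, at B3LYP-D3(BJ)/def2-SVP. How far has each new bond come? The two contacts carry a bond order of 0.16 for C7-C2 at the transition state and a bond order of 0.46 for C8-C5. C7-C2 has made 17% of its change in bond order, and C8-C5 has made 47% of its change in bond order. On average the two forming bonds stand at 32% of their change in bond order, alongside a synchronicity of 0.54 at the transition state. On the overall position of the saddle point: the blind forecast that the transition state would be central does not hold: the transition state is early. Along the path C8-C5 changes before C7-C2. C7-C2 makes up 13% of the stretching of the two forming bonds in the imaginary mode, and C8-C5 makes up 87% of the stretching of the two forming bonds in the imaginary mode. Around the ring there are a bond order of 1.45 for C1-C4 at the transition state, a bond order of 1.40 for C7-C1 and a bond order of 1.30 for C4-C8. The alkyne carbons show a bond order of 2.27 for C2-C5.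

Energies come now. Barriers are counted from the complex of the two partners; unless something else is named they are given in electronic energy with zero-point energy, in the gas phase, at ωB97M-V/def2-TZVP//B3LYP-D3(BJ)/def2-SVP. The cost of bending the two partners is the place to begin: the electronic distortion energy of partner B at B3LYP-D3(BJ)/def2-SVP in the gas phase, 14.9 kcal/mol, is smaller than that of partner A, 20.4 kcal/mol. Against that stands an electronic interaction energy of -20.6 kcal/mol between the two distorted partners at the transition state at B3LYP-D3(BJ)/def2-SVP in the gas phase. The overall balance of the step comes to a -27.6 kcal/mol reaction energy in electronic energy with zero-point energy between the minima at the two ends of the path at ωB97M-V/def2-TZVP//B3LYP-D3(BJ)/def2-SVP in the gas phase.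

Continuum solvent comes next, as a side check. Going from the gas phase to the SMD (solvation model based on density) continuum model of acetonitrile at B3LYP-D3(BJ)/def2-SVP, in electronic energy, raises the barrier, counted from the separated molecules, by 2.0 kcal/mol. Going from the gas phase to the SMD (solvation model based on density) continuum model of toluene at B3LYP-D3(BJ)/def2-SVP, in electronic energy, raises the barrier, counted from the separated molecules, by 1.5 kcal/mol.

Last comes the height itself. The barrier in electronic energy with zero-point energy above the complex of the two partners in the gas phase, always with the saddle point and the minima on both sides as optimised at B3LYP-D3(BJ)/def2-SVP, comes to 24.8 kcal/mol at B3LYP-D3(BJ)/def2-SVP, 23.9 kcal/mol at B3LYP-D3(BJ)/6-31G(d), 27.4 kcal/mol at M06-2X/6-31G(d), 22.1 kcal/mol at PBE0-D3(BJ)/def2-SVP and 28.9 kcal/mol at ωB97M-V/def2-TZVP. The blind forecast of 24.0 kcal/mol for the barrier in electronic energy with zero-point energy above the complex of the two partners at ωB97M-V/def2-TZVP//B3LYP-D3(BJ)/def2-SVP in the gas phase came out 4.9 kcal/mol too low.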